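`O=[C:8]([CH:4]=[N+:5]=[N-:7])[CH2:3]CCc1ccccc1`

The carbonyl carbon C8 of this diazo ketone carries the diazo carbon C4 on one side and the methylene carbon C3 on the other: `O=[C:8]([CH:4]=[N+:5]=[N-:7])[CH2:3]CCc1ccccc1>>[N:7]#[N:5].O=[C:8]=[CH:4][CH2:3]CCc1ccccc1`. As drawn, from left to right, this step is a Wolff rearrangement. In the starting material C4 bears one hydrogen and is bonded to N5, the middle nitrogen of the diazo group, which has the formal plus charge, while the terminal N7 has the formal minus charge. C3 is the head of an unbranched chain: two further methylene groups, then a phenyl ring. On the right of the arrow stand two molecules. One is the nitrogen molecule, made of N5 and N7, drawn with a triple bond where the diazo group has a double bond. The other is a ketene, with the hydrogen and the chain both on C4. C4-N5 breaks. C3 passes from C8 to C4: C3-C8 breaks and C3-C4 is the new bond. C8-C4, a single bond on the left, rises to a double bond on the right. Every structure stays as optimised in the gas phase; a solvent model changes the energy alone; the level is B3LYP-D3(BJ)/def2-SVP throughout, and the kind of energy is electronic; barriers are heights above the reactant at its lowest located minimum. This step has a barrier of 43.0 kcal/mol in a conductor-like polarizable continuum model of acetonitrile and one of 43.8 kcal/mol in the SMD (solvation model based on density) continuum model of acetonitrile; that makes a shift of +0.8 kcal/mol. In the class as counted, 110 steps, this change of model moves the barrier by +0.6 kcal/mol in the median; +0.3 kcal/mol to +0.8 kcal/mol covers eight of ten steps; this step is one of the counted; it lies at the upper edge of that span. With a further step of the class in view, add 0.6 kcal/mol to its barrier in the conductor-like model of acetonitrile to estimate the one in the SMD model of acetonitrile, in most cases within 0.3 kcal/mol (so far does the span reach from its median); the margin is on the shift alone, not on how true either model is. On the present step 43.0 kcal/mol plus 0.6 kcal/mol comes out at 43.6 kcal/mol, beside 43.8 kcal/mol computed in the SMD model of acetonitrile, a distance of 0.2 kcal/mol, inside the margin; the barrier in the conductor-like model of acetonitrile, left as it is, lies 0.8 kcal/mol from the value computed in the SMD model of acetonitrile.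

How often such an estimate holds was counted on some computed cases of the class; for further cases it may hold less often.

On the same geometries the more reliable ωB97M-V/def2-TZVP puts this step's gas-phase barrier 10.4 kcal/mol lower than B3LYP-D3(BJ)/def2-SVP does.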